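Study note to self, one step, drawn with labels on the reacting atoms: `Clc1ccc([C:5]#[N+:2][S-:4])cc1.c1csc([C:8]#[CH:6])c1>>Clc1ccc(-[c:5]2[n:2][s:4][cH:6][c:8]2-c2cccs2)cc1`.

The forecaster reasoned that no bond would break outright here, so the step should be strongly exothermic. The step drawn here, read from left to right, is a 1,3-dipolar cycloaddition of a nitrile sulfide to an alkyne. Partner A is `[S-:4][N+:2]#[C:5]c1ccc(Cl)cc1`, which bears N2, S4 and C5, and partner B is `[CH:6]#[C:8]c1cccs1`, which bears C6 and C8.

Reading the drawing now. C5 carries the chlorophenyl ring, with the chlorine para to it, and is triply bonded to N2, which carries S4. The formal charges are plus on N2 and minus on S4. C8 carries the thienyl group, attached through the ring carbon next to the ring sulfur, and is triply bonded to C6, the terminal carbon with its hydrogen. Two bonds form, C5-C8 and S4-C6. Walking round the product ring gives C5, N2, S4, C6, C8 and back to C5. So the two carbons bearing rings end up as neighbours, and C6 keeps its hydrogen next to sulfur. The product holds a new five-membered ring.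

Back to the forecast. That exothermicity should put the transition state early, with both forming bonds still long. The forecaster reasoned that nitrile sulfides would react chiefly through the carbon terminus, so C5-C8 should be the shorter of the two. The forecaster argued that the large radius of sulfur should keep S4-C6 long at the saddle point. The forecaster assumed that a long sulfur-carbon bond in the product would stretch that contact as well. The forecaster judged nitrile sulfides to be fleeting and highly reactive, and it inferred its barrier from the complex from that.

Now the saddle point itself. The calculation finds a single imaginary frequency of 387i cm-1, and the path has a single stage. The optimised structure has C5-C8 measuring 2.43 Å at the transition state. The forecast of 2.25 Å for C5-C8 was 0.18 Å too short. At the sulfur end the saddle point has S4-C6 measuring 2.49 Å. On that contact, the forecast of 2.55 Å for S4-C6 was 0.06 Å too long, which counts as a hit. For scale, the other end of the path has C5-C8 measuring 1.45 Å at the product end of the path and S4-C6 measuring 1.72 Å.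

Next the electronic side. Bond orders are Wiberg bond orders in the IAO basis and charges are IAO charges, at B3LYP-D3(BJ)/def2-SVP. The forming pair shows C5-C8 with a bond order of 0.20 at the transition state and S4-C6 with a bond order of 0.33. The two triple bonds of the drawing stand at C5-N2 with a bond order of 2.18 and C8-C6 with a bond order of 2.48. How far have the forming bonds come? C5-C8 stands at 17% of its change in bond order, and S4-C6 stands at 27% of its change in bond order. The two forming bonds have made 22% of their change in bond order on average. On the look of the transition state, the blind forecast that the transition state would be early holds: this is an early transition state. Turning to the motion across the saddle point, C5-C8 makes up 71% of the stretching of the two forming bonds in the imaginary mode, and S4-C6 makes up 29% of the stretching of the two forming bonds in the imaginary mode.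

Charge crosses between the partners as well: partner A has given up 0.11 e of charge at the transition state, and partner B has taken up 0.11 e of charge at the transition state. The sulfur atom shows S4 with a charge of -0.10 e at the reactant end of the path and S4 with a charge of 0.09 e at the transition state. Orbital levels of the two partners come next. Partner A has the HOMO of partner A at -5.8 eV at B3LYP-D3(BJ)/def2-SVP and the LUMO of partner A at -2.1 eV at B3LYP-D3(BJ)/def2-SVP. Partner B has the HOMO of partner B at -6.3 eV at B3LYP-D3(BJ)/def2-SVP and the LUMO of partner B at -1.3 eV at B3LYP-D3(BJ)/def2-SVP. Across these frontier orbitals, the gap from the HOMO of partner A to the LUMO of partner B at B3LYP-D3(BJ)/def2-SVP, 4.6 eV, is larger than the gap from the HOMO of partner B to the LUMO of partner A at B3LYP-D3(BJ)/def2-SVP, 4.1 eV.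

Energies now. The level is ωB97M-V/def2-TZVP//B3LYP-D3(BJ)/def2-SVP in the gas phase and the energies are given in electronic energy, unless something else is named; a barrier is counted from the complex of the two partners. Pulling the two partners into their saddle-point shapes has a price, and the electronic distortion energy of partner A at B3LYP-D3(BJ)/def2-SVP in the gas phase, 14.9 kcal/mol, is larger than that of partner B, 10.7 kcal/mol. Against that stands an electronic interaction energy of -20.0 kcal/mol between the two distorted partners at the transition state at B3LYP-D3(BJ)/def2-SVP in the gas phase. The 14.9 kcal/mol of electronic energy to distort partner A, the 10.7 kcal/mol of electronic energy to distort partner B and the electronic interaction energy of -20.0 kcal/mol between them add up to the barrier of 5.6 kcal/mol in electronic energy above the separated molecules at B3LYP-D3(BJ)/def2-SVP in the gas phase. Beside it stands a 17.1 kcal/mol barrier in electronic energy above the complex of the two partners at B3LYP-D3(BJ)/def2-SVP in the gas phase. One caution: in a basis of this size each partner borrows the other's basis functions once the two are close, which lowers the complex and the transition state by a few kcal/mol against the separated molecules (basis-set superposition). Putting a continuum around the molecules, going from the gas phase to the SMD (solvation model based on density) continuum model of acetonitrile at B3LYP-D3(BJ)/def2-SVP, in electronic energy, raises the barrier, counted from the separated molecules, by 3.7 kcal/mol. A note for the other medium: going from the gas phase to the SMD (solvation model based on density) continuum model of toluene at B3LYP-D3(BJ)/def2-SVP, in electronic energy, raises the barrier, counted from the separated molecules, by 3.0 kcal/mol. Between the two ends of the path stands a reaction energy of -77.0 kcal/mol in electronic energy between the minima at the two ends of the path at ωB97M-V/def2-TZVP//B3LYP-D3(BJ)/def2-SVP in the gas phase.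

Last, the climb of the step: the calculation arrives at an 18.7 kcal/mol barrier in electronic energy above the complex of the two partners at ωB97M-V/def2-TZVP//B3LYP-D3(BJ)/def2-SVP in the gas phase. The blind forecast of 11.0 kcal/mol for the barrier in electronic energy above the complex of the two partners at ωB97M-V/def2-TZVP//B3LYP-D3(BJ)/def2-SVP in the gas phase was 7.7 kcal/mol too low.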